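Start with the drawing. The ethyl member is `CC[c:7]1o[cH:6][cH:1][cH:3]1.c1coc(C[CH:5]=[O:8])c1>>CC[C@:7]12O[C@H:6]([CH:1]=[CH:3]1)[C@@H:5](Cc1ccco1)[O:8]2`: the furan `CC[c:7]1[cH:3][cH:1][cH:6]o1` meets the aldehyde `[O:8]=[CH:5]Cc1ccco1`. The ethyl group sits on C7, the ring carbon next to the furan oxygen, and C6, on the other side of that oxygen, carries only a hydrogen. C5 is the aldehyde carbon and O8 its oxygen. Two bonds form, C6-C5 and C7-O8, and the reacting atoms make a ring of six atoms in an exo transition state. On the way to the bridged product `CC[C@@:7]12[CH:3]=[CH:1][C@@H:6](O1)[C@@H:5](Cc1ccco1)[O:8]2`, C1-C3 gains double-bond character, while C6-C1, C3-C7 and C5-O8 each drop to a single bond.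

The acetamido member, `CC(=O)N[c:7]1o[cH:6][cH:1][cH:3]1.c1coc(C[CH:5]=[O:8])c1>>CC(=O)N[C@@:7]12O[C@@H:6]([CH:1]=[CH:3]1)[C@H:5](Cc1ccco1)[O:8]2`, is the same reaction with one change: the furan is now `CC(=O)N[c:7]1[cH:3][cH:1][cH:6]o1`, and the acetamido group stands on C7 through its nitrogen. The change sits directly on an atom that gains a bond, and the aldehyde partner stays as it was.

The forecaster reasoned that C6-C5 would run first and leave C7 as a cation-like centre. It reasoned that a group on C7 able to share a lone pair should then lower the barrier. The forecaster expected the nitrogen of the acetamido group to feed electrons straight onto C7, and it thought the ethyl group would help less. The forecaster expected the acetamido member to have the lower barrier, and it guessed a size for the gap.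

Unless the sentence names something else, read every energy as electronic energy at ωB97M-V/def2-TZVP on geometries from B3LYP-D3(BJ)/def2-SVP in the gas phase and every barrier as measured from the separated molecules. On the order of the two barriers, the blind forecast that the acetamido member would have the lower barrier holds: the barrier in electronic energy above the separated molecules at ωB97M-V/def2-TZVP//B3LYP-D3(BJ)/def2-SVP in the gas phase for the acetamido member, 16.5 kcal/mol, is lower than that for the ethyl member, 19.7 kcal/mol. In the calculation, the barrier in electronic energy above the separated molecules at ωB97M-V/def2-TZVP//B3LYP-D3(BJ)/def2-SVP in the gas phase of the acetamido member lies 3.2 kcal/mol below that of the ethyl member. The blind forecast of 5.0 kcal/mol for the gap by which the acetamido member would lie below the other, both barriers taken in electronic energy above the separated molecules at ωB97M-V/def2-TZVP//B3LYP-D3(BJ)/def2-SVP in the gas phase, came out 1.8 kcal/mol too large, which counts as a hit.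

Now the two transition states. Charges are IAO charges and bond orders are Wiberg bond orders in the IAO basis, at B3LYP-D3(BJ)/def2-SVP. Both groups stand on C7. The bond to ask about next is C7-O8, then C6-C5. At the transition state of the ethyl member, C7-O8 is less advanced than C6-C5, and C6-C5 is further along than C7-O8 at the transition state of the acetamido member. How evenly do the two forming bonds move? The synchronicity at the transition state of the acetamido member, 0.63, is smaller than that at the transition state of the ethyl member, 0.71.

Next come the atoms that carry the change. At the group's own atom, the charge on C7 at the transition state of the acetamido member, 0.40 e, is more positive than that at the transition state of the ethyl member, 0.33 e. Across the forming bond on O8, the charge on O8 at the transition state of the acetamido member, -0.55 e, is more negative than that at the transition state of the ethyl member, -0.52 e. The two members are about the same in the mean share of their change in bond order that the two forming bonds have made, the charge on C6 and the charge on C5, all at the transition state. Along the path, the transition state is central in both members.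

The step ends at the bridged products, and the reaction energy in electronic energy between the separate, relaxed molecules of the two sides at ωB97M-V/def2-TZVP//B3LYP-D3(BJ)/def2-SVP in the gas phase for the ethyl member, -3.7 kcal/mol, and that for the acetamido member, -4.3 kcal/mol, are about the same. One last look at the two barriers: the barrier in electronic energy above the separated molecules at B3LYP-D3(BJ)/def2-SVP in the gas phase for the ethyl member, 18.1 kcal/mol, is higher than that for the acetamido member, 15.1 kcal/mol.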